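Question: which bonds change in the step `F[CH2:8][C:2][Cl:9]>>F/[CH:8]=[CH:2]\[Cl:9]`, and what margin belongs to an estimate for a further step of this kind?

On the reactant side, `F[CH2:8][C:2][Cl:9]` has Cl9 on C2, the carbene carbon, which carries no hydrogen as drawn, and the neighbouring C8 bears a fluorine and two hydrogens, one of them H8. The step drawn here, read from left to right, is a 1,2-shift of hydrogen in a singlet carbene. On the product side stands `F/[CH:8]=[CH:2]\[Cl:9]`, an alkene of two carbons with the fluorine on C8, Cl9 on C2 and one hydrogen on each carbon. The fluorine and Cl9 stand on the same side of the double bond as drawn. H8 is the atom that shifts: the H8-C8 bond breaks and the H8-C2 bond forms. C8-C2 rises to a double bond. The product side holds no carbene carbon, for C2 has taken up H8 and has three bonded neighbours as drawn.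

The geometries, the harmonic frequencies and the energies all come from one level, B3LYP-D3(BJ)/def2-SVP in the gas phase; throughout this class one molecule becomes another; each reaction energy is the difference between the reactant and the product, each at its lowest located minimum: what the product side has, less what the reactant side has. This step has an electronic reaction energy of -59.1 kcal/mol; with zero-point energy it stands at -57.6 kcal/mol: a correction of +1.5 kcal/mol. Zero-point energy is what vibrations hold even at absolute zero; as many molecules leave as entered, and what changes is how stiff the vibrations are. For the 14,077 computed steps of whatever class in which one molecule becomes another, the largest with 26 non-hydrogen atoms, the corrections centre on a median of 0.0 kcal/mol, with four in five between -0.9 kcal/mol and +1.8 kcal/mol; where no class is known, nothing is added to the electronic reaction energy; keep a margin of 1.8 kcal/mol. In this class by itself 117 steps are counted: a median correction of +1.6 kcal/mol, with four in five from +0.8 kcal/mol to +2.0 kcal/mol; this step's own correction lies inside that range. The reaction energy with zero-point energy of a further step of this class is estimated by its electronic reaction energy plus 1.6 kcal/mol, the margin being 0.8 kcal/mol, that range's farthest reach from its median; the two margins come from how far the corrections scatter; the error of the level itself is in neither. On this step the coarser rule adds nothing: -59.1 kcal/mol against -57.6 kcal/mol computed, 1.5 kcal/mol apart, inside the coarser rule's margin of 1.8 kcal/mol. With the class's median instead, -59.1 kcal/mol plus 1.6 kcal/mol makes -57.5 kcal/mol, 0.1 kcal/mol away from the computed -57.6 kcal/mol, inside the class's margin of 0.8 kcal/mol; the nearer estimate is the class's.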